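What stands out in `C=[CH:8][C:3](=O)[C:1](=C)[O:4]O>>C=[CH:8][C:1](=C)[C:3](=O)[O:4]O` is an exchange of partners: C8 leaves C3 and attaches to C1, while O4 leaves C1 and attaches to C3. Two bonds form, C1-C8 and C3-O4, and two break, C3-C8 and C1-O4. C1 and C3 remain joined to each other, and the reacting atoms make up a ring of four atoms at the transition state. In the reactant, C3 is a carbonyl carbon bearing the vinyl group, and C1 carries the hydroperoxy group and a methylene end. In the product, C3 is still a carbonyl carbon, now bearing the hydroperoxy group, and C1 carries the vinyl group and the methylene end.

The forecaster reasoned that both groups would move in one concerted shift. Both groups would have to bridge C1 and C3 at the same moment. The forecaster judged that demand geometrically and electronically severe, and it expected a barrier above those of ordinary pericyclic steps. Two features should soften the demand. The lone pairs on O4 should let the oxygen bridge as a three-centre partner, and the pi system of the vinyl group should support C8 in its bridged position. The forecaster argued that C1 and C3 would grow more alike at the crossing. The forecaster reasoned that the step would release energy because the product would gain a conjugated diene and a conjugated peroxy acid, and it concluded that the transition state should not be very late. The forecaster pictured a central transition state with O4 placed roughly midway between C1 and C3. It expected the breaking C1-O4 bond to be stretched. It expected the forming C3-O4 bond to be of similar length and a little shorter, because O4 would already be settling toward the carbonyl carbon.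

The calculation now takes up the same questions in turn, beginning with the height of the crossing. The level is ωB97M-V/def2-TZVP//B3LYP-D3(BJ)/def2-SVP in the gas phase and the energies are given in electronic energy, unless something else is named; a barrier is counted from the minimum at the reactant end of the path. On the geometries optimised at B3LYP-D3(BJ)/def2-SVP, the saddle point's and those of the minima on both sides, the barrier in electronic energy above the minimum at the reactant end of the path in the gas phase comes to 93.7 kcal/mol at B3LYP-D3(BJ)/def2-SVP, 96.3 kcal/mol at M06-2X/def2-TZVP and 93.9 kcal/mol at ωB97M-V/def2-TZVP. The blind forecast of 45.0 kcal/mol for the barrier in electronic energy above the minimum at the reactant end of the path at ωB97M-V/def2-TZVP//B3LYP-D3(BJ)/def2-SVP in the gas phase came out 48.9 kcal/mol too low. The balance of the whole step is a reaction energy in electronic energy between the minima at the two ends of the path at ωB97M-V/def2-TZVP//B3LYP-D3(BJ)/def2-SVP in the gas phase that comes to -18.3 kcal/mol. The saddle point between the two minima has a single imaginary frequency of 502i cm-1.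

Geometry comes next, beginning with the oxygen that moves between the two carbons. The bond that O4 gives up appears as C1-O4 measuring 1.36 Å at the reactant end of the path, then as C1-O4 measuring 2.28 Å at the transition state. The forecast of 1.90 Å for C1-O4 came out 0.38 Å too short. The new bond to C3 has its end point in C3-O4 measuring 1.35 Å at the product end of the path, and the saddle point shows C3-O4 measuring 1.58 Å at the transition state. The forecast of 1.85 Å for C3-O4 came out 0.27 Å too long. The vinyl carbon C8 travels in the same step. The bond it gives up appears as C3-C8 measuring 1.48 Å at the reactant end of the path, then as C3-C8 measuring 1.56 Å at the transition state. Its new bond to C1 appears as C1-C8 measuring 2.21 Å, then as C1-C8 measuring 1.47 Å at the product end of the path.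

The electrons come into view through two further quantities. The bond orders are of Wiberg's kind, in the IAO basis and the charges are IAO charges, at B3LYP-D3(BJ)/def2-SVP. Around the ring of four atoms, the bond order of C1-O4 at the transition state, 0.18, is smaller than that of C3-C8, 0.83, and the bond order of C1-C8 at the transition state, 0.21, is smaller than that of C3-O4, 0.66. O4 carries -0.18 e on O4 at the reactant end of the path, then -0.26 e on O4 at the transition state. C1 carries 0.16 e on C1 at the reactant end of the path, then 0.22 e on C1 at the transition state.

The imaginary mode shows which bonds carry the motion across the saddle point: of the stretching of the four forming and breaking bonds in the imaginary mode, C3-O4 makes up 50%, and of the stretching of the four forming and breaking bonds in the imaginary mode, C1-C8 makes up 30%. For the two bonds that break, of the stretching of the four forming and breaking bonds in the imaginary mode, C3-C8 makes up 18%, and of the stretching of the four forming and breaking bonds in the imaginary mode, C1-O4 makes up 3%.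

How far each bond has come is the remaining question. On the oxygen side, C1-O4 stands at 84% of its change in bond order at the transition state, and C3-O4 stands at 59% of its change in bond order. On the carbon side, C3-C8 stands at 21% of its change in bond order, and C1-C8 stands at 19% of its change in bond order. Across the two sides, along the path C1-O4 changes before C3-C8, and along the path C1-C8 lags behind C3-O4. Along the path C3-C8 and C1-C8 change together, and along the path the bonds change in one stage. The four bonds show a synchronicity of 0.62 at the transition state, and on average the four forming and breaking bonds stand at 46% of their change in bond order at the transition state. The blind forecast that the transition state would be central holds: the saddle point is central.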